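`COc1ccc([C:2]2=[CH:3][CH2:5][O:1][S@:4](=O)[CH2:9]2)cc1>>COc1ccc([C:2]([CH:3]=[CH2:5])=[CH2:9])cc1.O=[S:4]=[O:1]`

`O=[S@@:4]1[CH2:9][CH:2]=[CH:3][CH2:5][O:1]1>>O=[S:4]=[O:1].[CH2:9]=[CH:2][CH:3]=[CH2:5]`

The two reactions shown share their class: either one, taken from left to right as drawn, is a retro-hetero-Diels-Alder loss of sulfur dioxide from a sultine to a diene.

Same in the 4-methoxyphenyl member and the hydrogen member: the labelled skeleton. On the left-hand side stands one molecule, a six-membered ring running S4, O1, C5, C3, C2, C9 and back to S4, with a double bond between C2 and C3 and a second oxygen, unlabelled, on S4 outside the ring. On the right-hand side stand two molecules: the open-chain diene, with C9, C2, C3 and C5 in a row, and sulfur dioxide, with S4 carrying O1 and the unlabelled oxygen.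

Two bonds break in each member: C9-S4 is lost and C5-O1 is lost, and the ring is open. The right-hand side has three double bonds that the left-hand side lacks: C9-C2 rises to a double bond, C3-C5 rises to a double bond, and O1-S4 rises to a double bond. C2-C3 drops to a single bond.

The one changed group stands on C2: a 4-methoxyphenyl group in the 4-methoxyphenyl member, a hydrogen in the hydrogen member. On the left-hand side that makes it a substituent on a ring carbon of the double bond. On the right-hand side it stands on the diene, at C2, an inner carbon of the chain. So the group sits directly on an atom whose bonds change, as C9-C2 and C2-C3 meet at C2. C2 is also bonded to C9, an atom of the broken C9-S4. C5, the carbon of the broken C5-O1, lies two bonds from C2, through C3.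

Reaction energies are ranked with their signs, the more negative being the lower, and not ranked at 1.0 kcal/mol or less apart; right-hand side less left-hand side, taken between the separate, relaxed molecules of the two sides: that is either member's reaction energy; the structures of reactants and products were optimised once, at B3LYP-D3(BJ)/def2-SVP, and both levels use them; neither the kind of energy nor the medium changes: each number is an electronic reaction energy in the gas phase.

At M06-2X/def2-TZVP, 12.8 kcal/mol is computed as the reaction energy of the 4-methoxyphenyl member, 11.5 kcal/mol as that of the hydrogen member: a difference of 1.3 kcal/mol, and the hydrogen member lies lower.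

Taken at ωB97M-V/def2-TZVP, the reaction energy is 10.1 kcal/mol in the 4-methoxyphenyl member's case and 8.8 kcal/mol in the hydrogen member's, so that the hydrogen member lies 1.3 kcal/mol lower.

On paper, the hydrogen member's reaction forwards and the 4-methoxyphenyl member's backwards add up to an exchange, whose energy is the hydrogen member's reaction energy less the 4-methoxyphenyl member's.

As the level changes, the 4-methoxyphenyl member's reaction energy shifts by -2.7 kcal/mol, the hydrogen member's by -2.7 kcal/mol; the difference is -1.3 kcal/mol both times: unchanged to the tenth.

The count for this class covers 306 pairs built from 266 reactions: the median shift of a reaction energy is 1.9 kcal/mol in size, the median change of a difference 0.2 kcal/mol; eight in ten differences change by 0.7 kcal/mol or less; ranking is possible at M06-2X/def2-TZVP for 133 pairs: at ωB97M-V/def2-TZVP the ranking comes out the same in 118, opposite in none, too close to call in 15; this pair was itself counted for the class.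

On a further pair from this class, the difference at M06-2X/def2-TZVP serves as the estimate at ωB97M-V/def2-TZVP, to within 0.7 kcal/mol eight times out of ten; the ranking is kept in 118 of 133 ranked pairs; a difference changes by 0.2 kcal/mol in the median, a reaction energy on its own shifts by 1.9 kcal/mol: at least twice as much; whether either level is right in itself, these counts do not say.

The rule holds exactly here: the difference is the same to the tenth at both settings; and the hydrogen member keeps the lower reaction energy from M06-2X/def2-TZVP to ωB97M-V/def2-TZVP.

How often such an estimate holds was counted on some computed cases of the class; for further cases it may hold less often.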